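`CC(=O)N(C)C[CH2:4][C:1](=O)[N:8]=[N+:7]=[N-:6]`

As drawn, C1 is a carbonyl carbon that carries the methylene carbon C4 and the azide chain N8-N7-N6. C4 is joined to a second methylene group, which leads to an amide nitrogen bearing a methyl group and an acetyl group. The reaction as drawn is `CC(=O)N(C)C[CH2:4][C:1](=O)[N:8]=[N+:7]=[N-:6]>>CC(=O)N(C)C[CH2:4][N:8]=[C:1]=O.[N:7]#[N:6]`.

The step drawn here, read from left to right, is a Curtius rearrangement.

Between the two sides, C4-C1 breaks, C4-N8 forms and N8-N7 breaks, while C1-N8 rises to a double bond and N7-N6 to a triple bond. N7 and N6 leave as dinitrogen.

The forecaster pictured one concerted step. The forecaster reasoned that a primary alkyl carbon like C4 should migrate somewhat reluctantly. The distant amide group should slow the migration only slightly. The forecaster argued that the carbonyl oxygen on C1 would accept electron density and make the concerted path feasible. For the reaction energy, the forecaster reasoned that loss of dinitrogen should be favourable. It reasoned that the charge separation of the azide would be relieved and that a stable isocyanate would form.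

The height of the climb calls for a convention. Unless something else is named, an energy here is an electronic energy at ωB97M-V/def2-TZVP on geometries from B3LYP-D3(BJ)/def2-SVP in the gas phase, and a barrier is counted from the reactant at its lowest located minimum. For this saddle point, the calculation gives a barrier of 28.6 kcal/mol in electronic energy above the reactant at its lowest located minimum at ωB97M-V/def2-TZVP//B3LYP-D3(BJ)/def2-SVP in the gas phase. The blind forecast of 28.0 kcal/mol for the barrier in electronic energy above the reactant at its lowest located minimum at ωB97M-V/def2-TZVP//B3LYP-D3(BJ)/def2-SVP in the gas phase was 0.6 kcal/mol too low, which counts as a hit.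

Along the series of energy kinds, the first entry is a barrier of 25.7 kcal/mol in electronic energy with zero-point energy above the reactant at its lowest located minimum at ωB97M-V/def2-TZVP//B3LYP-D3(BJ)/def2-SVP in the gas phase. The enthalpy of activation is the enthalpy of the saddle point minus that of the reactant. Here the calculation has a barrier of 26.1 kcal/mol in enthalpy above the reactant at its lowest located minimum at ωB97M-V/def2-TZVP//B3LYP-D3(BJ)/def2-SVP in the gas phase. The next entry is a barrier of 24.9 kcal/mol in free energy (harmonic, 1 atm) above the reactant at its lowest located minimum at ωB97M-V/def2-TZVP//B3LYP-D3(BJ)/def2-SVP in the gas phase. With the standard state changed, the entry is a barrier of 24.9 kcal/mol in free energy (harmonic, 1 M) above the reactant at its lowest located minimum at ωB97M-V/def2-TZVP//B3LYP-D3(BJ)/def2-SVP in the gas phase. The low modes come last in this series, with a barrier of 25.2 kcal/mol in free energy (low modes after Grimme, 1 atm) above the reactant at its lowest located minimum at ωB97M-V/def2-TZVP//B3LYP-D3(BJ)/def2-SVP in the gas phase and then a barrier of 25.2 kcal/mol in free energy (low modes after Grimme, 1 M) above the reactant at its lowest located minimum at ωB97M-V/def2-TZVP//B3LYP-D3(BJ)/def2-SVP in the gas phase.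

The next question is how the number depends on the method. Keeping the structures of the saddle point and of the minima on both sides as B3LYP-D3(BJ)/def2-SVP gave them, the barrier in electronic energy above the reactant at its lowest located minimum in the gas phase is 36.5 kcal/mol at B3LYP-D3(BJ)/def2-SVP, 32.0 kcal/mol at B3LYP-D3(BJ)/6-31G(d), 31.0 kcal/mol at M06-2X/6-311+G(d,p), 36.6 kcal/mol at PBE0-D3(BJ)/def2-TZVP and 28.6 kcal/mol at ωB97M-V/def2-TZVP. Three of these can also be read as shifts from the level of the geometry. Going from B3LYP-D3(BJ)/def2-SVP to B3LYP-D3(BJ)/6-31G(d)//B3LYP-D3(BJ)/def2-SVP, in electronic energy in the gas phase, lowers the barrier, counted from the reactant at its lowest located minimum, by 4.6 kcal/mol. Likewise, going from B3LYP-D3(BJ)/def2-SVP to M06-2X/6-311+G(d,p)//B3LYP-D3(BJ)/def2-SVP, in electronic energy in the gas phase, lowers the barrier, counted from the reactant at its lowest located minimum, by 5.5 kcal/mol. For the third comparison, going from B3LYP-D3(BJ)/def2-SVP to PBE0-D3(BJ)/def2-TZVP//B3LYP-D3(BJ)/def2-SVP, in electronic energy in the gas phase, moves the barrier, counted from the reactant at its lowest located minimum, by 0.1 kcal/mol, which counts as about the same.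

Continuum solvent comes last, with two models for each of two solvents. Going from the gas phase to a conductor-like polarizable continuum model of acetonitrile at B3LYP-D3(BJ)/def2-SVP, in electronic energy, lowers the barrier, counted from the reactant at its lowest located minimum, by 1.1 kcal/mol, and going from the gas phase to the SMD (solvation model based on density) continuum model of acetonitrile at B3LYP-D3(BJ)/def2-SVP, in electronic energy, moves the barrier, counted from the reactant at its lowest located minimum, by 0.6 kcal/mol, which counts as about the same. Turning to the second solvent, going from the gas phase to a conductor-like polarizable continuum model of toluene at B3LYP-D3(BJ)/def2-SVP, in electronic energy, moves the barrier, counted from the reactant at its lowest located minimum, by 0.6 kcal/mol, which counts as about the same, and going from the gas phase to the SMD (solvation model based on density) continuum model of toluene at B3LYP-D3(BJ)/def2-SVP, in electronic energy, moves the barrier, counted from the reactant at its lowest located minimum, by 0.1 kcal/mol, which counts as about the same.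

What remains is where the step leads. The calculation records a reaction energy in electronic energy between the minima at the two ends of the path at B3LYP-D3(BJ)/def2-SVP in the gas phase that comes to -47.6 kcal/mol. Beside it stands a reaction energy in electronic energy between the minima at the two ends of the path at ωB97M-V/def2-TZVP//B3LYP-D3(BJ)/def2-SVP in the gas phase that comes to -55.2 kcal/mol. For the two sides taken apart, the entry is a reaction energy in electronic energy between the separate, relaxed molecules of the two sides at ωB97M-V/def2-TZVP//B3LYP-D3(BJ)/def2-SVP in the gas phase that comes to -52.4 kcal/mol. The blind forecast of -42.0 kcal/mol for the reaction energy in electronic energy between the separate, relaxed molecules of the two sides at ωB97M-V/def2-TZVP//B3LYP-D3(BJ)/def2-SVP in the gas phase was 10.4 kcal/mol too high.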